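`O=Cc1ccc(-[c:4]2[n:5][s:2][c:9](=O)[o:1]2)cc1`

Look at the reacting atoms and at what sits on them. What does C4 carry? It carries a benzene ring, and that ring bears an aldehyde group at the para position. Inside its ring, C4 is bonded to N5 and O1, while C9 stands between S2 and O1 and bears a carbonyl oxygen. The step as drawn is `O=Cc1ccc(-[c:4]2[n:5][s:2][c:9](=O)[o:1]2)cc1>>O=Cc1ccc([C:4]#[N+:5][S-:2])cc1.O=[C:9]=[O:1]`. The step drawn here, read from left to right, is a loss of carbon dioxide from a 1,3,4-oxathiazol-2-one to a nitrile sulfide.

What do you have on the left? You have one molecule, `O=Cc1ccc(-[c:4]2[n:5][s:2][c:9](=O)[o:1]2)cc1`, whose heterocycle has five ring atoms. And on the right? There are two molecules. One is the nitrile sulfide `O=Cc1ccc([C:4]#[N+:5][S-:2])cc1`, in which the benzene ring with its aldehyde group ends in the chain C4, N5, S2. The other is carbon dioxide, `O=[C:9]=[O:1]`, made up of C9, O1 and the carbonyl oxygen. Which bonds are gone? Two bonds break, C4-O1 and S2-C9, and the ring opens at these two places. Which are new? No bond forms between atoms that were apart. C9-O1 rises to a double bond, and C4-N5 is drawn as a triple bond on the product side. What about formal charges? The reactant is drawn with none, whereas the nitrile sulfide has a positive charge on N5 and a negative charge on S2. In that product, S2 has N5 as its only neighbour.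

One set of geometries, optimised at B3LYP-D3(BJ)/def2-SVP, serves both levels; all energies are electronic energies in the gas phase; by reaction energy is meant the difference between the separate, relaxed molecules of the two sides. The reaction energy of this step is 9.5 kcal/mol at B3LYP/def2-SVP, 14.3 kcal/mol at B3LYP-D3(BJ)/def2-SVP: a shift of +4.8 kcal/mol. Within the class, over 261 counted steps, the same change of level shifts the reaction energy by +4.8 kcal/mol in the median, by +4.5 kcal/mol to +5.3 kcal/mol in eight of ten; this step, one of those counted, lies inside that span. As to a further step of the class, its reaction energy at B3LYP/def2-SVP plus 4.8 kcal/mol stands for the one at B3LYP-D3(BJ)/def2-SVP, give or take 0.5 kcal/mol, that span's farthest reach from its median; what the margin covers is the shift's spread among the counted steps, not the error of either level. On this step 9.5 kcal/mol plus 4.8 kcal/mol gives 14.3 kcal/mol, which is the value computed at B3LYP-D3(BJ)/def2-SVP to the tenth.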